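Which bonds have to be made and broken in `CO[B:7](OC)[CH2:6]/[CH:8]=[CH:9]/Cl.c1csc([CH:3]=[O:5])c1>>CO[B:7](OC)[O:5][C@H:3](c1cccs1)[C@H:9](Cl)[CH:8]=[CH2:6]`?

As drawn, from left to right, this step is an allylboration of an aldehyde.

C9-C3 and B7-O5 have to be made, and C6-B7 has to be broken: two bonds form and one breaks. Take the two molecules on the left side of the arrow. The boron compound is a dimethyl boronic ester: B7 carries two methoxy groups and a chain of three carbons, attached through its methylene end, C6. Along that chain, C6 is joined to C8, C8 is double-bonded to C9, and C9 carries a chlorine atom. The partner is an aldehyde, with the double bond O5-C3, and C3 carries a thiophene ring, attached at a ring carbon next to sulfur.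

The right side of the arrow holds one molecule, a borate ester. B7 has lost its carbon and is bonded to O5, which carries three oxygen atoms around boron in all. O5-C3 drops to a single bond. Along the chain, C9-C8 drops to a single bond and C8-C6 rises to a double bond. The chlorine-bearing end, C9, is the carbon that bonds to C3, and C6, the end that parts from boron, is now the terminal carbon of a vinyl group. C3 and C9 are both stereocentres in the product, each drawn with a definite configuration.

Energies, geometries and harmonic frequencies alike come from B3LYP-D3(BJ)/def2-SVP, gas phase; in this class two molecules become one; for both reaction energies the reactant side's energy is taken off the product side's: a difference between the separate, relaxed molecules of the two sides. The electronic reaction energy of this step, -41.0 kcal/mol, becomes -37.9 kcal/mol with zero-point energy: the correction amounts to +3.1 kcal/mol. Every vibration keeps some energy even at absolute zero, its zero-point energy; one molecule made from two has more vibrations than the two had together. Taking every class together, over 22,029 computed steps in which two molecules become one, none larger than 28 non-hydrogen atoms, the median of the corrections is +4.5 kcal/mol and four in five fall between +3.4 kcal/mol and +5.6 kcal/mol; where no class is known, add 4.5 kcal/mol to the electronic reaction energy and keep a margin of 1.1 kcal/mol. That margin comes from the classes counted, most of them cycloadditions, and holds less often outside them. For the 98 steps counted in this class alone the correction has a median of +4.0 kcal/mol and spans +3.3 kcal/mol to +4.6 kcal/mol in four cases of five; the step told here stands under that range. Knowing the class sharpens the estimate: add 4.0 kcal/mol to the electronic reaction energy of a further step to reach the one with zero-point energy, margin 0.7 kcal/mol, that range's farthest reach from its median; the two margins come from how far the corrections scatter; the error of the level itself is in neither. On this step, by the count of molecules alone, -41.0 kcal/mol plus 4.5 kcal/mol gives -36.5 kcal/mol, 1.4 kcal/mol from the computed -37.9 kcal/mol: outside the count's margin of 1.1 kcal/mol. Worked with the class's median, -41.0 kcal/mol plus 4.0 kcal/mol comes to -37.0 kcal/mol, 0.9 kcal/mol from the computed -37.9 kcal/mol, outside the class's margin of 0.7 kcal/mol; on this step the class's rule is the closer of the two.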